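Student: How high is the barrier when this alkyne meets cyclohexyl azide, and how long are the two forming bonds at the saddle point?

Tutor: Begin with the drawn structures, and read them slowly: `c1(Cl)ccc(cc1)NC(=O)c1csc(n1)[C:1]#[CH:6].C1CCC([N:7]=[N+:9]=[N-:5])CC1>>C(Nc1ccc(Cl)cc1)(c1csc(n1)-[c:1]1[cH:6][n:5][n:9][n:7]1C1CCCCC1)=O`. On the left stand the substrate and the cyclohexyl azide. In the substrate, C1 and C6 are the two alkyne carbons. C1 is bonded to a thiazole ring, and C6 bears the terminal hydrogen. The thiazole ring also carries an amide whose nitrogen bears a chlorophenyl ring. In the azide, N7 bears the cyclohexyl ring, N9 is the central nitrogen and N5 is the terminal one. On the right, C6-N5 and C1-N7 are new bonds. The product carries a five-membered ring with three nitrogens in it.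

In kind, the step is a cycloaddition of an azide to a terminal alkyne that gives the 1,5-triazole.

Before any calculation, let us hear a forecast. The forecaster saw the structures, the bonds that change, the method and the questions, and no number. The forecaster reasoned that the barrier would come mainly from bending the azide and the alkyne out of linearity. It reasoned that little of this cost would be repaid early. The forecaster expected the thiazole ring and its amide to help modestly by lowering the acceptor orbitals of the alkyne. It thought that the cyclohexyl group beside the thiazole ring at C1 would add some cost.

Turning to the two forming bonds, the forecaster expected C6 and N5 to approach closely. It expected repulsion between the groups on C1 and N7 to hold that pair farther apart. It reasoned that the ring would polarize the alkyne and make C6 the more electrophilic carbon. The forecaster concluded that C6-N5 should be somewhat ahead of C1-N7.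

Now for the calculation. A neural network potential named OrbMol v2 yielded energies and coordinates. The potential was fitted to ωB97M-V/def2-TZVPD. A small network taught on like steps at the potential's target DFT level corrected both geometries and energies. Values are gas-phase electronic energy, measured from the partners' complex.

How high is the climb, then? For this step the calculation arrives at a 22.7 kcal/mol barrier. The blind guess of 23.0 kcal/mol for the barrier was 0.3 kcal/mol too high. The step as a whole carries a -71.2 kcal/mol reaction energy, between the two end minima. The barrier is counted from a single arrangement and conformer of the partners, and a lower one is not ruled out.

Next, look inside the saddle point. Wiberg bond orders and charges stem from GFN2-xTB. The two forming bonds appear as C6-N5 with a bond order of 0.31 in the transition state and C1-N7 with a bond order of 0.25. The alkyne and azide bonds beside them appear as C6-C1 with a bond order of 2.49 and N9-N5 with a bond order of 2.06.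

What about your question on the lengths? As a yardstick, the triazole ring of the product has C6-N5 at 1.35 Å at the end of the path and C1-N7 measuring 1.36 Å in the path's last minimum. The computed saddle point shows C6-N5 of length 2.10 Å. The guess of 2.10 Å for C6-N5 proved right to the printed digit. The other forming bond appears as C1-N7 measuring 2.13 Å at the saddle point. The guess of 2.22 Å for C1-N7 came out 0.09 Å too long.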